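`C[C:8]1(C)[O:4][CH:9]=[C:7]1c1ccccc1F`

O4-C8 is the bond that breaks in `C[C:8]1(C)[O:4][CH:9]=[C:7]1c1ccccc1F>>C[C:8](C)=[C:7](c1ccccc1F)[CH:9]=[O:4]`, and no bond forms between atoms that start apart. The step drawn here, read from left to right, is a four-electron ring opening of a 2H-oxete. The reactant is a four-membered ring of O4, C9, C7 and C8, with its double bond between C9 and C7. O4 is an ether oxygen joined to C8 and C9. C8 carries two methyl groups and C9 carries one hydrogen. C7 bears a phenyl ring with fluorine at the ortho position, next to the ring carbon joined to C7. The product is an open-chain unsaturated aldehyde. O4-C9 rises to a double bond, which makes C9 the aldehyde carbon and O4 the carbonyl oxygen. C7-C8 rises to a double bond, with the two methyl groups at its C8 end and the fluorinated phenyl ring at its C7 end. C9-C7 drops to a single bond, the link between the aldehyde group and the alkene. Barriers are told in electronic energy, at B3LYP-D3(BJ)/def2-SVP; a solvent model enters by single points alone, on the geometries optimised in the gas phase; a barrier is counted from the reactant at its lowest located minimum. From the gas phase to a conductor-like polarizable continuum model of toluene this step's barrier goes from 23.8 kcal/mol to 23.0 kcal/mol, a shift of -0.8 kcal/mol with the change of medium. Looking at all 318 counted steps of this class, eight of ten shifts lie from -1.3 kcal/mol to -0.4 kcal/mol, around a median of -0.9 kcal/mol; this step is one of the counted; it lies within that span. Where a further step of this class comes in, the barrier in the conductor-like model of toluene is estimated as the one in the gas phase less 0.9 kcal/mol, plus or minus 0.5 kcal/mol, the farthest that the span runs from its median; the margin tells how well the one medium's barrier can stand in for the other's, nothing on the continuum model's accuracy; at 0.5 kcal/mol the margin is over half of the median's 0.9 kcal/mol: the rule says which way the barrier shifts rather than how far. For the step at hand, 23.8 kcal/mol less 0.9 kcal/mol gives 22.9 kcal/mol, while the conductor-like model of toluene gives 23.0 kcal/mol; the two lie 0.1 kcal/mol apart, inside the margin; without the 0.9 kcal/mol of the rule the gap is 0.8 kcal/mol.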